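`CCS[C@H]1C[C@@H:6]2[C:5](=O)[O:8][C@H:1]1[CH:3]=[CH:7]2`

I start with the groups on the reacting atoms. C1 carries the ring oxygen O8, and its neighbour in the ring carries the ethylthio group. C6 carries the carbonyl carbon C5. A methylene links C6 to the sulfur-bearing carbon. C3 and C7 share the double bond. That gives me the step: `CCS[C@H]1C[C@@H:6]2[C:5](=O)[O:8][C@H:1]1[CH:3]=[CH:7]2>>O=[C:5]=[O:8].CCS[C@H]1C[CH:6]=[CH:7][CH:3]=[CH:1]1`.

I read off the changes. C6-C5 breaks. C1-O8 breaks. C6-C7 rises to a double bond, C3-C1 rises to a double bond, C7-C3 drops to a single bond, and O8-C5 rises to a double bond. The step drawn here, read from left to right, is a retro-Diels-Alder loss of carbon dioxide from the bicyclic adduct of a 2-pyrone and an alkene.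

How high should this barrier be? The forecaster reasoned that both breaking bonds had to stretch before the bridge could leave. The forecaster thought the polarity of C1-O8 and the pull of forming carbon dioxide would ease the climb. The ethylthio group should have only a mild effect. The forecaster expected the products to lie clearly below the reactant. Trading the bridge bonds for the very stable bonds of carbon dioxide should pay, and a conjugated diene should form.

Now I need energies. The level is ωB97M-V/def2-TZVP//B3LYP-D3(BJ)/def2-SVP in the gas phase, the energies are given in electronic energy and a barrier is counted from the reactant at its lowest located minimum, unless something else is named. The calculation gives a barrier of 37.6 kcal/mol at ωB97M-V/def2-TZVP//B3LYP-D3(BJ)/def2-SVP in the gas phase, in electronic energy, above the reactant at its lowest located minimum. The blind forecast of 33.0 kcal/mol for the barrier in electronic energy above the reactant at its lowest located minimum at ωB97M-V/def2-TZVP//B3LYP-D3(BJ)/def2-SVP in the gas phase proved 4.6 kcal/mol too low.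

I go through the kinds of energy in turn. Zero-point energy brings me to a barrier of 35.2 kcal/mol at ωB97M-V/def2-TZVP//B3LYP-D3(BJ)/def2-SVP in the gas phase, in electronic energy with zero-point energy, above the reactant at its lowest located minimum. With enthalpy I stand at a barrier of 35.5 kcal/mol at ωB97M-V/def2-TZVP//B3LYP-D3(BJ)/def2-SVP in the gas phase, in enthalpy, above the reactant at its lowest located minimum. Free energy comes next, with a barrier of 35.0 kcal/mol at ωB97M-V/def2-TZVP//B3LYP-D3(BJ)/def2-SVP in the gas phase, in free energy (harmonic, 1 atm), above the reactant at its lowest located minimum. The molar standard state gives a barrier of 35.0 kcal/mol at ωB97M-V/def2-TZVP//B3LYP-D3(BJ)/def2-SVP in the gas phase, in free energy (harmonic, 1 M), above the reactant at its lowest located minimum.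

In the treatment after Grimme, each vibration's entropy lies between that of a harmonic oscillator and that of a free rotor, the softer the vibration the closer to the rotor, while zero-point energy and enthalpy stay harmonic. That treatment gives me a barrier of 34.9 kcal/mol at ωB97M-V/def2-TZVP//B3LYP-D3(BJ)/def2-SVP in the gas phase, in free energy (low modes after Grimme, 1 atm), above the reactant at its lowest located minimum. On the molar standard state I reach a barrier of 34.9 kcal/mol at ωB97M-V/def2-TZVP//B3LYP-D3(BJ)/def2-SVP in the gas phase, in free energy (low modes after Grimme, 1 M), above the reactant at its lowest located minimum.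

Next I ask where the count starts. The reactant end of the path is a minimum of its own. From it I count a barrier of 35.9 kcal/mol at ωB97M-V/def2-TZVP//B3LYP-D3(BJ)/def2-SVP in the gas phase, in electronic energy, above the minimum at the reactant end of the path.

Last, I ask where the step leads. I find a reaction energy of -11.2 kcal/mol at B3LYP-D3(BJ)/def2-SVP in the gas phase, in electronic energy, between the minima at the two ends of the path. I also find a reaction energy of -7.1 kcal/mol at ωB97M-V/def2-TZVP//B3LYP-D3(BJ)/def2-SVP in the gas phase, in electronic energy, between the minima at the two ends of the path. The step has a reaction energy of -2.9 kcal/mol at ωB97M-V/def2-TZVP//B3LYP-D3(BJ)/def2-SVP in the gas phase, in electronic energy, between the separate, relaxed molecules of the two sides. The blind forecast of -15.0 kcal/mol for the reaction energy in electronic energy between the separate, relaxed molecules of the two sides at ωB97M-V/def2-TZVP//B3LYP-D3(BJ)/def2-SVP in the gas phase proved 12.1 kcal/mol too low.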